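The ring of atoms in which the bonds change, four atoms at the saddle point, belongs to this step: `N#[C:7][CH2:4]/[C:6](O)=[N:1]/O>>N#[C:7][N:1](O)[C:6](O)=[CH2:4]`. A carbon-nitrogen bond forms, a carbon-carbon bond breaks, a carbon-carbon single bond becomes a double bond and a carbon-nitrogen double bond becomes a single bond: this pattern the step shares with the other members of its class, steps that start from one molecule, all from a public data set, all recomputed at one level. The class takes in which changing bonds share an atom and leaves out all else in a structure; in size the members go up to 10 non-hydrogen atoms.

Which atoms make up that ring? At the saddle point the reacting atoms C4, C6, N1 and C7 form the ring, with C4 joined to C7 at one side and N1 joined to C7 at the other.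

What sits at these atoms in the reactant? The molecule is an open chain. C4 is a methylene carbon bonded to C6 and C7, and C7 is the carbon of a cyano group. C6 bears a hydroxyl group and is doubly bonded to N1, and N1 bears a second hydroxyl group. Beyond the four ring atoms the reactant holds three further non-hydrogen atoms: the nitrogen of the cyano group and the two hydroxyl oxygens.

Which bonds change? C4-C7 breaks, which takes the cyano group off the methylene carbon. N1-C7 forms, which puts that cyano group on the nitrogen. C4-C6 rises to a double bond, and C6-N1 drops to a single bond.

What is new in the product? N1 now bears the cyano group, and C4 is a terminal methylene carbon, doubly bonded to the hydroxyl-bearing C6.

Measured from the minimum at the reactant end of the path, the two barriers share one level, B3LYP-D3(BJ)/def2-SVP in the gas phase, which also gave geometries and harmonic frequencies; in this class one molecule passes through the saddle point. A barrier with zero-point energy is the electronic barrier plus the change in the energy that vibrations retain at absolute zero.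

With zero-point energy the barrier of this step reads 71.2 kcal/mol, in electronic energy 73.2 kcal/mol: they differ by the correction, -2.0 kcal/mol.

Over 281 counted steps of the class: a median correction of -2.1 kcal/mol, -3.2 kcal/mol to -1.4 kcal/mol for four in five; this step's correction lies inside that range.

Taking 2.1 kcal/mol off the electronic barrier of each of these steps gave the one with zero-point energy to within 1.1 kcal/mol in at least four cases in five: the margin to keep. What the median correction gives here, 71.1 kcal/mol, misses the computed 71.2 kcal/mol by 0.1 kcal/mol: inside the margin.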